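At the reactant end of the path stand two partners, and the step is drawn as `C/[N+:5]([CH2-:6])=[CH:4]/[C:2](C)=[O:9].C[C:10]#[C:3]C(F)F>>C[N:5]1[CH2:6][C:3](C(F)F)=[C:10](C)[C@H:4]1[C:2](C)=[O:9]`.

As drawn, from left to right, this step is a 1,3-dipolar cycloaddition of an azomethine ylide to an alkyne.

The first partner, `[CH2-:6]/[N+:5](C)=[CH:4]\[C:2](C)=[O:9]`, is built around N5. This nitrogen carries a methyl group and a formal positive charge. It is singly bonded to C6, a methylene end with a formal negative charge, and doubly bonded to C4. C4 holds one hydrogen and the acetyl group, whose carbonyl carbon is C2 and whose oxygen is O9. The second partner, `C[C:10]#[C:3]C(F)F`, is an alkyne: C10 bears a methyl group, C3 bears the difluoromethyl group, and the triple bond C10-C3 joins the two.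

The drawing says which bonds must form: C4-C10 and C6-C3. C4 and C6 are the two carbon ends of the partner built around N5, and C10 and C3 are the two carbons of the triple bond. The product, `C[C:2](=[O:9])[C@@H:4]1[C:10](C)=[C:3](C(F)F)[CH2:6][N:5]1C`, holds a five-membered ring with one nitrogen in it, an acetyl group on a ring carbon and a carbon-carbon double bond within the ring. In that drawing C10-C3 is a double bond, and C4-N5 has dropped to a single bond.

Distances, bond orders and energies come next, and they need their terms. Here the level is B3LYP-D3(BJ)/def2-SVP in the gas phase, energies are told in electronic energy and a barrier is measured from the complex of the two partners, save where something else is named. Bond orders are Wiberg bond orders in the IAO basis and charges are IAO charges.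

How far apart do C4 and C10 stand, and C6 and C3, near the start of the stretch in which the bonds change? The point at 3% of the stretch of the path in which the bonds change has an electronic energy at B3LYP-D3(BJ)/def2-SVP in the gas phase of 9.3 kcal/mol above the complex of the two partners, with 2.86 Å for C4-C10 (bond order 0.05), 2.72 Å for C6-C3 (0.07).

How high is the saddle point on this path? The calculation gives a 12.9 kcal/mol barrier in electronic energy above the complex of the two partners at B3LYP-D3(BJ)/def2-SVP in the gas phase, and beside it stands a 12.5 kcal/mol barrier in electronic energy above the complex of the two partners at ωB97M-V/def2-TZVP//B3LYP-D3(BJ)/def2-SVP in the gas phase.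

Where on the path does the transition state lie? 31% of the stretch of the path in which the bonds change lies before the transition state. Early or late is judged here by the bond orders: on average the two forming bonds have come 22% of their way at the transition state (early under 40%, late over 60%), which makes it early; the place on the way, in per cent of the stretch, is a second measure. Along the path the bonds change in one stage.

Now back to the atoms C4, C10, C6 and C3. What lengths and bond orders do C4-C10 and C6-C3 have at the next point to look at? The point at 75% of the stretch of the path in which the bonds change has an electronic energy at B3LYP-D3(BJ)/def2-SVP in the gas phase of 19.2 kcal/mol below the complex of the two partners, with 1.95 Å for C4-C10 (bond order 0.73), 1.61 Å for C6-C3 (0.91). The point at 75% of that stretch is not the path's end: its energy stands 35.4 kcal/mol above the minimum at the product end of the path. The step has a reaction energy of -54.6 kcal/mol in electronic energy between the minima at the two ends of the path at B3LYP-D3(BJ)/def2-SVP in the gas phase.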